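Which bonds change in this step, and what does the calculation say of it and of a further step of its class? Next to the reacting atoms of `C[S:8][O:3][C@@H:5](Cc1ccccc1)[C:2]#[CH:9]` stand a benzyl group on C5 and a methyl group on S8, and the other side of the step is `C[S@@:8]([CH:9]=[C:2]=[CH:5]Cc1ccccc1)=[O:3]`. As drawn, from left to right, this step is a [2,3]-sigmatropic rearrangement of a propargylic sulfenate to an allenyl sulfoxide. The reactant is a chain from the methyl group through S8 and O3 to C5, and C5 also holds one hydrogen and C2. C2 and C9 share a triple bond, and C9 is the alkyne end with its one hydrogen. S8 has two single bonds, to the methyl carbon and to O3. C5 is the stereocentre of the reactant as drawn. The product is a sulfoxide with an allene on its sulfur. C9-S8 is the new bond, and C5-O3 is gone. O3-S8 rises to a double bond. C2-C5 rises to a double bond, and C9-C2, a triple bond in the reactant, is a double bond in the product. In the allene, C9 carries the sulfur and one hydrogen, C2 bears no hydrogen, and C5 carries one hydrogen and the benzyl group. S8 is the stereocentre of the product as drawn. By reaction energy is meant the difference between the reactant and the product, each at its lowest located minimum; electronic energies in the gas phase are used throughout; one set of geometries, optimised at B3LYP-D3(BJ)/def2-SVP, serves both levels. For this step the calculation gives a reaction energy of 4.1 kcal/mol at B3LYP-D3(BJ)/def2-SVP and of -2.7 kcal/mol at ωB97M-V/def2-TZVP; the shift is -6.8 kcal/mol; the two levels give the reaction energy opposite signs. For this class (138 counted steps), the median shift is -7.8 kcal/mol, with eight of ten between -9.1 kcal/mol and -6.7 kcal/mol; among those counted, this step lies inside that span. For a further step of this class, its reaction energy at B3LYP-D3(BJ)/def2-SVP less 7.8 kcal/mol stands for the one at ωB97M-V/def2-TZVP, allowing 1.3 kcal/mol, that span's farthest reach from its median; such a margin covers the move from one level to the other and says nothing of the error left at the second. This step by the rule: 4.1 kcal/mol less 7.8 kcal/mol comes to -3.7 kcal/mol, against -2.7 kcal/mol at ωB97M-V/def2-TZVP, 1.0 kcal/mol away, inside the margin; taken over unchanged, the value at B3LYP-D3(BJ)/def2-SVP would lie 6.8 kcal/mol from the one at ωB97M-V/def2-TZVP.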